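Okay, what do I have? Both paths start from the same two molecules, the azide `CS(=O)(=O)N=[N+]=[N-]` and the alkyne `C#CC(OC)OC`. I label them. The azide is `CS(=O)(=O)[N:7]=[N+:5]=[N-:6]`: N7 carries the methylsulfonyl group, N5 sits in the middle of the chain, N6 is the bare end. The alkyne is `COC(OC)[C:9]#[CH:8]`: C9 carries the carbon with the two methoxy groups, C8 carries the hydrogen. Both paths add the two ends of the azide chain across the triple bond. Both make two new bonds, one at N7 and one at N6. N5 gets no new partner. Both end in a ring of five atoms, three nitrogens and two carbons. The triple bond between C8 and C9 is gone in both products.

Now the fork. It comes down to which end of the azide meets which carbon. One way is `CS(=O)(=O)[N:7]=[N+:5]=[N-:6].COC(OC)[C:9]#[CH:8]>>COC(OC)[c:9]1[n:7](S(C)(=O)=O)[n:5][n:6][cH:8]1`. There N7-C9 forms and N6-C8 forms, with the substituted carbon at the substituted nitrogen. The other way is `CS(=O)(=O)[N:7]=[N+:5]=[N-:6].COC(OC)[C:9]#[CH:8]>>COC(OC)[c:9]1[n:6][n:5][n:7](S(C)(=O)=O)[cH:8]1`. There N7-C8 forms and N6-C9 forms, with the substituted carbon at the terminal nitrogen. I write the two products out: `COC(OC)[c:9]1[cH:8][n:6][n:5][n:7]1S(C)(=O)=O` and `COC(OC)[c:9]1[cH:8][n:7](S(C)(=O)=O)[n:5][n:6]1`. In the one, the sulfonyl nitrogen and C9, which carries the carbon with the two methoxy groups, are ring neighbours. In the other, C8 stands between them.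

I have three things to settle. How high is the barrier on each path, and is there a gap between them? How far have the new bonds come at each transition state, and has one bond of a pair come further than the other? Do the two products differ in energy?

I fix my terms. By bond order is meant the Wiberg bond order in the IAO basis, by charge the IAO charge, at B3LYP-D3(BJ)/def2-SVP.

I take the N7-C9 path and measure its two new bonds at the top. The structure has 2.20 Å for N7-C9 and 2.14 Å for N6-C8 at the transition state of the substituted carbon at substituted nitrogen path. Now the N7-C8 path, with the same two measurements. The optimised structure has 2.18 Å for N7-C8 and 2.17 Å for N6-C9 at the transition state of the substituted carbon at terminal nitrogen path.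

Heights next. What follows is electronic energy at ωB97M-V/def2-TZVP on geometries from B3LYP-D3(BJ)/def2-SVP in the gas phase, with each barrier counted from the separated molecules, wherever nothing else is named. Side by side, from the substituted carbon at terminal nitrogen path to the substituted carbon at substituted nitrogen path the barrier in electronic energy above the separated molecules at ωB97M-V/def2-TZVP//B3LYP-D3(BJ)/def2-SVP in the gas phase goes down by 1.8 kcal/mol, from 18.5 kcal/mol to 16.7 kcal/mol. On these computed barriers, the substituted carbon at substituted nitrogen path is favoured over the substituted carbon at terminal nitrogen path, of the paths computed.

Now the transition states themselves. Where do they stand along the paths? The transition state is early in both paths. I go back to the N7-C9 path and compare its pair. N6-C8 at the transition state of the substituted carbon at substituted nitrogen path, 2.14 Å, is shorter than N7-C9, 2.20 Å. And the progress of that pair? At the transition state of the substituted carbon at substituted nitrogen path, N6-C8 and N7-C9 are about equally far along. Then the N7-C8 pair. N7-C8 at the transition state of the substituted carbon at terminal nitrogen path, 2.18 Å, and N6-C9, 2.17 Å, are about the same. Its progress is my next check. At the transition state of the substituted carbon at terminal nitrogen path, N6-C9 and N7-C8 are about equally far along.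

Charges next. I begin at the azide ends, where the two paths are about the same in the charge on N7 and the charge on N6, all at the transition state. The alkyne carbons are what I compare. I keep the labels straight: C8 is the carbon with the hydrogen, C9 the substituted one. On the N7-C9 path I find a charge of -0.20 e on C8 at the transition state of the substituted carbon at substituted nitrogen path, beside a charge of -0.01 e on C9. On the N7-C8 path I find a charge of -0.16 e on C8 at the transition state of the substituted carbon at terminal nitrogen path, beside a charge of -0.06 e on C9.

My last open question is the products. The reaction energy in electronic energy between the separate, relaxed molecules of the two sides at ωB97M-V/def2-TZVP//B3LYP-D3(BJ)/def2-SVP in the gas phase on the substituted carbon at terminal nitrogen path, -68.2 kcal/mol, and that on the substituted carbon at substituted nitrogen path, -68.2 kcal/mol, are about the same. One more pair of barriers remains, from the method that built the geometries, and I set it down beside the pair above. The barrier in electronic energy above the separated molecules at B3LYP-D3(BJ)/def2-SVP in the gas phase on the substituted carbon at terminal nitrogen path, 12.7 kcal/mol, is higher than that on the substituted carbon at substituted nitrogen path, 8.1 kcal/mol.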